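`[H]/N=[CH:2]\[C:9](C)(C)[C:7](O)=[CH2:8]`

On seeing the structures, the forecaster pictured the imine carbon C2 changing partners within the enol unit in a single event. The drawn structures give the frame. In the reactant `[H]/N=[CH:2]\[C:9](C)(C)[C:7](O)=[CH2:8]` C2 is bonded to C9, the carbon that bears two methyl groups, and C7 bears the hydroxyl group and a double bond to the methylene carbon C8. In the product `[H]/N=[CH:2]\[CH2:8][C:7](O)=[C:9](C)C` C2 is bonded to C8, and the double bond lies between C7 and C9. Between the two pictures C9-C2 breaks and C8-C2 forms. C8-C7 drops to a single bond, and C7-C9 rises to a double bond. The reacting atoms C2, C9, C7 and C8 form a ring of four atoms at the transition state.

The forecaster reasoned that C2 would stand roughly equidistant from its old and its new partner. It reasoned that bonding to C2 would be weak on both sides, so that both partial bonds should be long. The forecaster expected the breaking bond to be somewhat the longer of the two, because it thought the product to be the favoured side and thought the two methyl groups would push C2 away; the first inference is mistaken, since by Hammond's postulate a favoured product points to an earlier transition state with a shorter breaking bond. Weighing these points, the forecaster judged that the transition state would be central.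

For the barrier the forecaster argued in two directions. It thought the hydroxyl group would push electron density into the three-carbon unit while the imine nitrogen would accept density, so that the transition state should be lowered by a push-pull character. The forecaster also thought the methyl groups would stabilise whatever character develops at their carbon. Against this, the forecaster judged a thermal shift of this kind to be intrinsically difficult, and it expected a barrier to match.

The geometry of the saddle point comes first. The calculation gives 2.09 Å for C9-C2 and 2.08 Å for C8-C2 at the transition state. For what follows, the bond orders are of Wiberg's kind, in the IAO basis and the charges are IAO charges, at B3LYP-D3(BJ)/def2-SVP on the data set's geometries. The two partial bonds to the migrating carbon show a bond order of 0.37 for C9-C2 at the transition state and a bond order of 0.41 for C8-C2. Within the three-carbon unit the calculation gives a bond order of 1.22 for C8-C7 and a bond order of 1.22 for C7-C9. On how far each has come: C9-C2 has made 62% of its change in bond order, and C8-C2 has made 40% of its change in bond order. On average the two forming and breaking bonds stand at 51% of their change in bond order. The charges found there are 0.10 e on C2, -0.46 e on C8 and -0.07 e on C9.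

The question of height remains. For the energies, the level is B3LYP-D3/TZVP in the gas phase and the energies are given in electronic energy, unless something else is named; a barrier is counted from the reactant as the data set optimised it on its own. The RGD1 data set gives the energies, at B3LYP-D3/TZVP; ours, on the set's geometries, are the bond orders and charges, at B3LYP-D3(BJ)/def2-SVP; the set assigned the saddle point to this reaction with a trained classifier, and it reports no path followed from it at a DFT level. The data set lists this step in the opposite direction: the side told here as the reactant is the one that it lists as the product, and the barrier told here is counted from the data set's own energies of the saddle point and of that side. The calculation gives a 68.8 kcal/mol barrier in electronic energy at B3LYP-D3/TZVP in the gas phase (above the reactant as the data set optimised it on its own). Between the two sides it gives a -0.8 kcal/mol reaction energy in electronic energy at B3LYP-D3/TZVP in the gas phase (between the molecules of the two sides, each as the data set optimised it on its own). The way back has a reverse barrier of 69.6 kcal/mol in electronic energy at B3LYP-D3/TZVP in the gas phase (above the product as the data set optimised it on its own).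

The verdicts follow item by item. On the position of the transition state: the blind forecast that the transition state would be central holds: the transition state is central. On the breaking bond: the blind forecast of 2.28 Å for C9-C2 at the transition state came out 0.19 Å too long. On the forming bond: the forecast of 2.20 Å for C8-C2 came out 0.12 Å too long, which counts as a hit. On the height: the blind forecast of 32.0 kcal/mol for the barrier in electronic energy at B3LYP-D3/TZVP in the gas phase (above the reactant as the data set optimised it on its own) came out 36.8 kcal/mol too low.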